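`CC[C:5]#[N+:1][O-:6].O=C/[CH:7]=[CH:4]/c1ccco1`

Let us start at the board with the bonds themselves. Two bonds have to be made: C5-C4 forms, and O6-C7 forms. Nothing drawn as a bond is broken outright. The partners are the nitrile oxide `CC[C:5]#[N+:1][O-:6]` and the enal `O=C/[CH:7]=[CH:4]/c1ccco1`, and the product is `CC[C:5]1=[N:1][O:6][C@@H:7](C=O)[C@@H:4]1c1ccco1`.

We read what the drawings give us. In the nitrile oxide, C5 carries the ethyl group and is triply bonded to N1, which bears the formal positive charge; O6 bears the formal negative one. In the enal, C7 carries the aldehyde group and C4 carries the furyl ring. In the product, C5-N1 drops to a double bond and C4-C7 drops to a single bond. The atoms C5, N1, O6, C7 and C4 close a ring of five members, with the aldehyde group next to the ring oxygen and the furyl ring next to C5.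

What is open? Where on the path does the transition state lie? How high is it? And do the two new bonds change as a pair, or one and then the other?

Two conventions go up in the corner of the board. For the bonding, the charges are IAO charges and the bond orders are of Wiberg's kind, in the IAO basis. For the energies, the level is B3LYP-D3(BJ)/def2-SVP in the gas phase and the energies are given in electronic energy, unless something else is named; a barrier is counted from the complex of the two partners.

Now we walk the path from the reactant end. We look at the two gaps that have to close, carbon to carbon and oxygen to carbon, and at the energy that goes with them. 4% into the stretch of the path in which the bonds change, the electronic energy at B3LYP-D3(BJ)/def2-SVP in the gas phase stands at 7.4 kcal/mol above the complex of the two partners; C5-C4 is 2.48 Å long (bond order 0.08), O6-C7 is 2.54 Å long (0.05).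

Next we watch the same two distances at the top of the profile, and we ask where that top stands. On this, the transition state comes at 37% of the stretch of the path in which the bonds change. At that place we take stock of both contacts again: 37% into the stretch of the path in which the bonds change, the electronic energy at B3LYP-D3(BJ)/def2-SVP in the gas phase stands at 14.8 kcal/mol above the complex of the two partners; C5-C4 is 2.07 Å long (bond order 0.38), O6-C7 is 2.27 Å long (0.24).

So how high is the climb? The path's own level has a barrier of 14.8 kcal/mol in electronic energy above the complex of the two partners at B3LYP-D3(BJ)/def2-SVP in the gas phase. A single-point energy on the same geometries yields a barrier of 16.6 kcal/mol in electronic energy above the complex of the two partners at ωB97M-V/def2-TZVP//B3LYP-D3(BJ)/def2-SVP in the gas phase.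

That leaves the question of sequence for the two new bonds. We follow each of them through its whole change along the path, and the computed bond orders settle it: along the path C5-C4 changes before O6-C7.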